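Let us start with what is drawn. The first molecule, `c1coc(/[CH:4]=[CH:6]/[CH:2]=[CH2:1])c1`, is a chain of four carbons, C4, C6, C2 and C1, with a furan ring attached to C4 and nothing but hydrogens on C1. The second, `[CH2:3]=[CH2:9]`, is ethylene, with two methylene ends, C3 and C9, and no substituent at all. In the product `c1coc([C@@H:4]2[CH:6]=[CH:2][CH2:1][CH2:3][CH2:9]2)c1` a six-membered carbon ring has closed. C1-C3 forms and C4-C9 forms. C2-C6 rises to a double bond, while C1-C2, C6-C4 and C3-C9 each drop to a single bond. The furan ring itself is drawn unchanged, and it ends up on C4, now a carbon with four single bonds.

What would we say before any number? The forecaster reasoned that ethylene carries no group that could polarise the encounter. It expected the climb to be mostly the cost of bringing the two pi systems together and of bending the chain into the shape that can close. The forecaster thought that the furan ring on C4 should help the chain pass electron density to ethylene, so that the barrier should sit a shade under that of the unsubstituted parent pair. For the reaction energy the forecaster argued that trading two pi bonds for two sigma bonds should release a great deal. It also reasoned that the product would give up the conjugation between furan ring and chain, so that the release should be somewhat smaller than for the parent.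

Now we need a convention for our energies: what follows is electronic energy at ωB97M-V/def2-TZVP on geometries from B3LYP-D3(BJ)/def2-SVP in the gas phase wherever nothing else is named, with each barrier counted from the separated molecules. With that fixed, we write on the board a barrier in electronic energy above the separated molecules at ωB97M-V/def2-TZVP//B3LYP-D3(BJ)/def2-SVP in the gas phase that comes to 22.6 kcal/mol. The blind forecast of 21.0 kcal/mol for the barrier in electronic energy above the separated molecules at ωB97M-V/def2-TZVP//B3LYP-D3(BJ)/def2-SVP in the gas phase came out 1.6 kcal/mol too low, which counts as a hit. On the other side of the saddle point we find a reaction energy in electronic energy between the separate, relaxed molecules of the two sides at ωB97M-V/def2-TZVP//B3LYP-D3(BJ)/def2-SVP in the gas phase that comes to -43.8 kcal/mol. As for that quantity, the blind forecast of -37.0 kcal/mol for the reaction energy in electronic energy between the separate, relaxed molecules of the two sides at ωB97M-V/def2-TZVP//B3LYP-D3(BJ)/def2-SVP in the gas phase came out 6.8 kcal/mol too high.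

From where do we count? The two partners can settle into a complex, and with that as the starting point we get a barrier in electronic energy above the complex of the two partners at ωB97M-V/def2-TZVP//B3LYP-D3(BJ)/def2-SVP in the gas phase that comes to 20.8 kcal/mol. At the geometry's own level, counted from the complex of the two partners the barrier in electronic energy at B3LYP-D3(BJ)/def2-SVP in the gas phase is 1.1 kcal/mol lower than counted from the separated molecules. One caution: in a basis of this size each partner borrows the other's basis functions once the two are close, which lowers the complex and the transition state by a few kcal/mol against the separated molecules (basis-set superposition).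

Next we keep the structures and change the level: with the saddle point and the minima on both sides kept as optimised at B3LYP-D3(BJ)/def2-SVP, the barrier in electronic energy above the separated molecules in the gas phase comes to 17.0 kcal/mol at B3LYP-D3(BJ)/def2-SVP, 24.4 kcal/mol at B3LYP/6-31G(d), 20.2 kcal/mol at M06-2X/6-311+G(d,p), 23.1 kcal/mol at ωB97X-D/def2-TZVP and 22.6 kcal/mol at ωB97M-V/def2-TZVP. Set against the geometry's own level, in electronic energy in the gas phase, the change from B3LYP-D3(BJ)/def2-SVP to B3LYP/6-31G(d)//B3LYP-D3(BJ)/def2-SVP raises the barrier, counted from the separated molecules, by 7.4 kcal/mol. Likewise, in electronic energy in the gas phase, the change from B3LYP-D3(BJ)/def2-SVP to M06-2X/6-311+G(d,p)//B3LYP-D3(BJ)/def2-SVP raises the barrier, counted from the separated molecules, by 3.2 kcal/mol. And again, in electronic energy in the gas phase, the change from B3LYP-D3(BJ)/def2-SVP to ωB97X-D/def2-TZVP//B3LYP-D3(BJ)/def2-SVP raises the barrier, counted from the separated molecules, by 6.1 kcal/mol.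

The medium comes at the end of our round. For acetonitrile, going from the gas phase to the SMD (solvation model based on density) continuum model of acetonitrile at B3LYP-D3(BJ)/def2-SVP, in electronic energy, moves the barrier, counted from the separated molecules, by 0.0 kcal/mol, which counts as about the same. For toluene, going from the gas phase to the SMD (solvation model based on density) continuum model of toluene at B3LYP-D3(BJ)/def2-SVP, in electronic energy, moves the barrier, counted from the separated molecules, by 0.1 kcal/mol, which counts as about the same.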